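The reactant `[CH2:4]=[CH:8]CC(=C)[CH:9]([OH:6])[OH:5]` carries two hydroxyl groups on one carbon, C9. One of them is O6 with its own hydrogen, the other is O5 bearing H5. C9 is attached to a carbon that holds a doubly bonded methylene group, and the same carbon is joined through a methylene link to the terminal vinyl group made of C8 and C4. C4 is the unsubstituted end of that vinyl group, and C8 is the inner carbon next to the methylene link. With labels the reactant is `C=C(C[CH:8]=[CH2:4])[CH:9]([OH:6])[OH:5]`.

The product `C=C([CH:9]=[O:5])C[CH:8]([CH3:4])[OH:6]` is an aldehyde with a secondary alcohol in the side chain. Comparison of the two drawings gives the list of changes. C4-H5 forms, turning C4 into a methyl group. C8-O6 forms, placing the hydroxyl group on the inner carbon. O5-H5 breaks. C9-O6 breaks. C9-O5 rises to a double bond and becomes the aldehyde carbonyl, while C8-C4 drops to a single bond. The methylene group on the neighbouring carbon is drawn the same on both sides and takes no part. The reacting atoms H5, C4, C8, O6, C9 and O5 close a ring of six atoms at the transition state, so a hydrogen and a hydroxyl group travel across the same ring from the diol unit to the vinyl group.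

Several things remain open. Do the four bonds that are made and broken change in a single event or in separate ones? Where on the path does the transition state lie? Which of the changes have come further there? And how high is the barrier?

To follow the bonds a measure is needed: charges are IAO charges and bond orders are Wiberg bond orders in the IAO basis. For the energies, what follows is electronic energy at B3LYP-D3(BJ)/def2-SVP in the gas phase wherever nothing else is named, with each barrier counted from the minimum at the reactant end of the path.

The place to begin is the reactant end of the path, where the points of interest are the distances from H5 to C4 and from O6 to C8 across the ring and the state of the two bonds of the diol that are to be given up: at 2% of the stretch of the path in which the bonds change the electronic energy at B3LYP-D3(BJ)/def2-SVP in the gas phase is 20.0 kcal/mol above the minimum at the reactant end of the path, with C4-H5 at 1.87 Å (bond order 0.06), C8-O6 at 2.18 Å (0.08), O5-H5 at 0.98 Å (0.79), C9-O6 at 1.44 Å (0.92).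

The next thing to look at is the position of H5 between O5 and C4, and how C9-O6 stands beside C8-O6, at the top of the profile. In the calculation the transition state comes at 32% of the stretch of the path in which the bonds change, and at 32% of the stretch of the path in which the bonds change the electronic energy at B3LYP-D3(BJ)/def2-SVP in the gas phase is 52.1 kcal/mol above the minimum at the reactant end of the path, with C4-H5 at 1.28 Å (bond order 0.55), C8-O6 at 1.94 Å (0.43), O5-H5 at 1.39 Å (0.32), C9-O6 at 1.59 Å (0.69).

As for the comparison among the bonds, at the transition state, C4-H5 is further along than C9-O6, and O5-H5 is further along than C9-O6 at the transition state. For the saddle point as a whole, judged by how far the bond changes have come, the transition state is central. On the question of separate events, along the path the bonds change in one stage.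

What remains is the height of the climb. The path itself has a barrier in electronic energy above the minimum at the reactant end of the path at B3LYP-D3(BJ)/def2-SVP in the gas phase that comes to 52.1 kcal/mol. A single-point energy on the same geometries yields a barrier in electronic energy above the minimum at the reactant end of the path at ωB97M-V/def2-TZVP//B3LYP-D3(BJ)/def2-SVP in the gas phase that comes to 56.5 kcal/mol.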